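On seeing `CCCC[S:9]C.COC(=O)[CH2:7][Cl:6]>>CCCC[S@@+:9](C)[CH2:7]C(=O)OC.[Cl-:6]`, the forecaster thought of the sulfur S9 attacking the methylene carbon C7 and driving out the chloride. As drawn, from left to right, this step is a bimolecular alkylation of a sulfide by an alkyl halide to a sulfonium salt. Partner A is `CCCC[S:9]C`, which bears S9, and partner B is `COC(=O)[CH2:7][Cl:6]`, which bears Cl6 and C7. As drawn, S9 carries a butyl group and a methyl group and has no formal charge, while C7 stands between the ester carbonyl carbon and Cl6. On the right of the arrow S9 carries a formal positive charge and the chlorine stands alone as an anion. S9-C7 forms and C7-Cl6 breaks.

The forecaster reasoned that the neutral sulfur would be a good nucleophile toward this carbon. It thought that the adjacent ester group would activate C7 and that chloride would be a fair leaving group. The forecaster pictured a fairly synchronous passage at an activated primary carbon. It expected C7-Cl6 to be stretched at the saddle point, and it expected S9-C7 to stand at about the same distance. The forecaster reasoned that charge separation must be built up and that the products should not lie strongly below the reactants, so the transition state should be central. The forecaster expected a barrier of a height suited to a sulfide and a chloro ester in a polar aprotic medium.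

Now to the computed path. In the calculation the path runs in one stage, through a saddle point with a single imaginary frequency of 415i cm-1. Of the stretching of the two forming and breaking bonds in the imaginary mode, S9-C7 makes up 48%, and of the stretching of the two forming and breaking bonds in the imaginary mode, C7-Cl6 makes up 52%.

Take the bond that partner B brings in. Partner B enters the path with a C7-Cl6 distance of 1.82 Å at the reactant end of the path. The optimised saddle point has a C7-Cl6 distance of 2.33 Å at the transition state, and the forecast of 2.35 Å for C7-Cl6 was 0.02 Å too long, which counts as a hit. Turn now to the bond that is made. The reference here is the other end of the path, with an S9-C7 distance of 1.83 Å at the product end of the path. At the saddle point the structure shows an S9-C7 distance of 2.46 Å at the transition state, and the forecast of 2.40 Å for S9-C7 was 0.06 Å too short, which counts as a hit.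

How far has each bond changed at the saddle point? Here by bond order is meant the Wiberg bond order in the IAO basis, by charge the IAO charge, at B3LYP-D3(BJ)/ma-def2-SVP (with p functions on hydrogen). The saddle point carries S9-C7 with a bond order of 0.39 at the transition state and C7-Cl6 with a bond order of 0.44. S9-C7 has made 40% of its change in bond order, and C7-Cl6 has made 54% of its change in bond order. On average the two forming and breaking bonds stand at 47% of their change in bond order, and the blind forecast that the transition state would be central holds: this is a central transition state.

Where does the charge go? For S9 the path opens with 0.04 e on S9 at the reactant end of the path and reaches 0.31 e on S9 at the transition state. For Cl6 the corresponding pair is -0.13 e on Cl6 at the reactant end of the path and -0.58 e on Cl6 at the transition state. Between the two molecules, partner A has given up 0.39 e of charge at the transition state, and partner B has taken up 0.39 e of charge at the transition state. For the separate molecules, the gap from the HOMO of partner A to the LUMO of partner B at B3LYP-D3(BJ)/ma-def2-SVP (with p functions on hydrogen), 5.7 eV, is smaller than the gap from the HOMO of partner B to the LUMO of partner A at B3LYP-D3(BJ)/ma-def2-SVP (with p functions on hydrogen), 8.3 eV.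

What remains is the energy of all this. The level is ωB97M-V/def2-TZVP//B3LYP-D3(BJ)/ma-def2-SVP (with p functions on hydrogen) in a conductor-like polarizable continuum model of acetonitrile and the energies are given in free energy (harmonic, 1 M), unless something else is named; a barrier is counted from the separated molecules; the geometries were optimised in that medium too. Split by partner, the 0.4 kcal/mol of electronic energy to distort partner A, the 26.0 kcal/mol of electronic energy to distort partner B and the electronic interaction energy of -17.7 kcal/mol between them add up to the barrier of 8.7 kcal/mol in electronic energy above the separated molecules at B3LYP-D3(BJ)/ma-def2-SVP (with p functions on hydrogen) in a conductor-like polarizable continuum model of acetonitrile. For the whole step the calculation has a reaction energy in free energy (harmonic, 1 M) between the separate, relaxed molecules of the two sides at ωB97M-V/def2-TZVP//B3LYP-D3(BJ)/ma-def2-SVP (with p functions on hydrogen) in a conductor-like polarizable continuum model of acetonitrile that comes to 5.1 kcal/mol. The barrier in free energy comes last. On the geometries optimised at B3LYP-D3(BJ)/ma-def2-SVP (with p functions on hydrogen), the saddle point's and those of the minima on both sides, the barrier in free energy (harmonic, 1 M) above the separated molecules in a conductor-like polarizable continuum model of acetonitrile comes to 19.7 kcal/mol at B3LYP-D3(BJ)/ma-def2-SVP (with p functions on hydrogen), 21.5 kcal/mol at B3LYP-D3(BJ)/def2-TZVP, 29.3 kcal/mol at M06-2X/def2-TZVP, 30.1 kcal/mol at ωB97X-D/def2-TZVP and 29.3 kcal/mol at ωB97M-V/def2-TZVP. The blind forecast of 22.0 kcal/mol for the barrier in free energy (harmonic, 1 M) above the separated molecules at ωB97M-V/def2-TZVP//B3LYP-D3(BJ)/ma-def2-SVP (with p functions on hydrogen) in a conductor-like polarizable continuum model of acetonitrile was 7.3 kcal/mol too low.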